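`NC(=O)[CH2:6][CH2:5][O:9][CH:8]=[O:3]>>NC(=O)[CH:6]=[CH2:5].[O:9]=[CH:8][OH:3]`

`COC(=O)c1ccc([CH2:6][CH2:5][O:9][CH:8]=[O:3])cc1>>COC(=O)c1ccc([CH:6]=[CH2:5])cc1.[O:9]=[CH:8][OH:3]`

The pair shown is made of two reactions of a single class: from left to right as drawn, an ester pyrolysis (syn elimination of an acid from a carboxylic or carbonic ester) each time.

A single change separates the two structures: the carbamoyl member has a carbamoyl group on C6, and the 4-(methoxycarbonyl)phenyl member has a 4-(methoxycarbonyl)phenyl group there. Each left-hand side is one molecule, a formate ester: C5 carries the ester oxygen O9, O9 is bonded to the formyl carbon C8, C8 bears the carbonyl oxygen O3, and C6, bonded to C5, carries H6. Each right-hand side is two molecules: a terminal alkene, with C5 as its methylene end and C6 as its substituted carbon, and formic acid, built from C8, O9, O3 and H6. In both reactions H6-O3 forms, which makes O3 the hydroxyl oxygen of the acid. H6-C6 breaks, and C5-O9 breaks. C6-C5 rises to a double bond, O9-C8 rises to a double bond, and C8-O3 drops to a single bond. On both sides of each reaction the changed group is bonded directly to C6, an atom whose bonds change. In the carbamoyl member its carbonyl carbon is the atom attached to C6, with the amide nitrogen two bonds from C6. In the 4-(methoxycarbonyl)phenyl member a ring carbon is attached to C6, and the methoxycarbonyl group stands para to that ring carbon.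

Reactants and products keep the structures optimised at B3LYP-D3(BJ)/def2-SVP, at whichever level their energy is computed; which member has the lower, that is the more negative, reaction energy is said only for differences above 1.0 kcal/mol; right-hand side less left-hand side, taken between the separate, relaxed molecules of the two sides: that is either member's reaction energy; the reaction energies compared are electronic ones, for the gas phase.

The reaction energies at B3LYP/def2-SVP are 15.3 kcal/mol (the carbamoyl member) and 13.0 kcal/mol (the 4-(methoxycarbonyl)phenyl member); the two differ by 2.3 kcal/mol, with the 4-(methoxycarbonyl)phenyl member the lower.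

The carbamoyl member has a reaction energy of 19.9 kcal/mol at B3LYP-D3(BJ)/def2-SVP, the 4-(methoxycarbonyl)phenyl member one of 17.5 kcal/mol: a difference of 2.4 kcal/mol, and the 4-(methoxycarbonyl)phenyl member lies lower.

On paper, the 4-(methoxycarbonyl)phenyl member's reaction forwards and the carbamoyl member's backwards add up to an exchange, whose energy is the 4-(methoxycarbonyl)phenyl member's reaction energy less the carbamoyl member's.

As the level changes, the carbamoyl member's reaction energy shifts by +4.6 kcal/mol, the 4-(methoxycarbonyl)phenyl member's by +4.5 kcal/mol; the difference was -2.3 kcal/mol and becomes -2.4 kcal/mol: a change of 0.1 kcal/mol.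

From 168 reactions of this class 156 pairs were formed and counted: one reaction energy shifts by 4.5 kcal/mol and a pair's difference by 0.3 kcal/mol (median sizes); in eight pairs out of ten the difference changes by 1.0 kcal/mol at most; ranking is possible at B3LYP/def2-SVP for 85 pairs: at B3LYP-D3(BJ)/def2-SVP the ranking comes out the same in 77, opposite in none, too close to call in 8; that count includes this pair.

For one more pair from the class, take the difference at B3LYP-D3(BJ)/def2-SVP to be its value at B3LYP/def2-SVP: within 1.0 kcal/mol of that value eight times out of ten; the ranking is kept in 77 of 85 ranked pairs; single reaction energies are shifted at least twice as much, 4.5 kcal/mol against 0.3 kcal/mol in the median; whether either level is right in itself, these counts do not say.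

Held against that rule, this pair's difference changes by 0.1 kcal/mol, within the rule's 1.0 kcal/mol; the ranking is the same both times: the 4-(methoxycarbonyl)phenyl member lies lower at B3LYP/def2-SVP and at B3LYP-D3(BJ)/def2-SVP.

How often such an estimate holds was counted on some computed cases of the class; for further cases it may hold less often.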